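Look at the structures with me, and start with what sits on each reacting atom. Here is the reaction as drawn: `CC(C)/[CH:9]=[S+:6]/[O-:4].Fc1ccccc1[CH:8]=[CH2:3]>>CC(C)[C@H:9]1[S:6][O:4][CH2:3][C@@H:8]1c1ccccc1F`. As drawn, from left to right, this step is a 1,3-dipolar cycloaddition of a sulfine (a thiocarbonyl oxide) to an alkene.

Take the left-hand partner. C9 carries an isopropyl group and one hydrogen, and it is doubly bonded to S6. S6 carries O4, and the drawing puts a formal positive charge on S6 and a formal negative charge on O4. Now take the right-hand partner. C8 carries a phenyl ring with a fluorine on the ring carbon next to the point of attachment, and C3 is a methylene end with two hydrogens.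

What must change? Two bonds form, C9-C8 and O4-C3. You can check that on the drawing of the product: walk from C9 to S6, on to O4, on to C3, on to C8 and back to C9, and you have counted a ring of five atoms. C8-C3 drops to a single bond, and C9-S6 drops to a single bond. In the product as drawn, S6 has C9 and O4 as its two ring neighbours, and O4 has S6 and C3. The formal charges are gone from that drawing. The isopropyl group stays on C9, the fluorinated ring stays on C8, and both of those carbons are stereocentres in the product as drawn.

You need two conventions now, so that you can read what comes. What follows is electronic energy at B3LYP-D3(BJ)/def2-SVP in the gas phase wherever nothing else is named, with each barrier counted from the complex of the two partners. Also, the bond orders are of Wiberg's kind, in the IAO basis.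

Keep your eye on C9-C8 and O4-C3 as we go. How long are these two, and what bond orders do they carry, partway up the climb? 24% into the stretch of the path in which the bonds change, the electronic energy at B3LYP-D3(BJ)/def2-SVP in the gas phase stands at 13.2 kcal/mol above the complex of the two partners; C9-C8 is 2.57 Å long (bond order 0.11), O4-C3 is 2.31 Å long (0.15).

Where does the transition state lie? The transition state comes at 49% of the stretch of the path in which the bonds change. Judged by how far the bond changes have come, the transition state is early. And how high is it? The calculation gives an 18.2 kcal/mol barrier in electronic energy above the complex of the two partners at B3LYP-D3(BJ)/def2-SVP in the gas phase, beside a 26.1 kcal/mol barrier in electronic energy above the complex of the two partners at ωB97M-V/def2-TZVP//B3LYP-D3(BJ)/def2-SVP in the gas phase.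

Now return to C9-C8 and O4-C3. 51% into the stretch of the path in which the bonds change, the electronic energy at B3LYP-D3(BJ)/def2-SVP in the gas phase stands at 18.2 kcal/mol above the complex of the two partners; C9-C8 is 2.31 Å long (bond order 0.35), O4-C3 is 1.99 Å long (0.43). The point at 51% of that stretch is not the path's end: its energy stands 49.9 kcal/mol above the minimum at the product end of the path. The step as a whole comes with a reaction energy in electronic energy between the minima at the two ends of the path at B3LYP-D3(BJ)/def2-SVP in the gas phase that comes to -31.7 kcal/mol. The path computed for this step runs through the exo saddle point, though the endo one is lower in energy. Oxidised sulfur needs a larger basis than def2-SVP. B3LYP-D3(BJ)/def2-SVP puts this step's reaction energy too low: on the same geometries ωB97M-V/def2-TZVP gives -26.7 kcal/mol.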